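How does this step run, and how far does its barrier depend on the calculation behind it?

Start with the groups drawn on and next to the reacting atoms, in `C/C(O)=C(/O)[C:7](N)([OH:6])[CH3:4]>>C/C(O)=C(/O)[C:7](N)=[O:6].[CH4:4]`. Its class: steps of two public data sets, computed anew, in which bonds between the same elements form, break and change their order in the same pattern.

Take C7 as your centre. It is a saturated carbon with four groups on it: a hydroxyl group made of O6 and H6, a methyl group whose carbon is C4, an amino group, and one carbon of a carbon-carbon double bond. That double bond stands right next to the reacting atoms. Each of its two carbons bears a hydroxyl group, and the carbon that is not attached to C7 also bears a methyl group.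

Both O6 and C4 are bonded to C7, and H6 sits on O6. These are the four atoms to watch: C4, C7, O6 and H6. At the saddle point they form a ring of four atoms.

Two bonds break in this step and one forms. The O6-H6 bond breaks, the C7-C4 bond breaks, and the C4-H6 bond forms. The C7-O6 bond rises to a double bond. The amino group and the carbon-carbon double bond with its substituents are drawn alike on both sides of the arrow, and none of their bonds is among those that change.

One molecule gives two. C4 and H6 now belong to a molecule of methane. C7 now bears O6 as a carbonyl oxygen beside the amino group, which makes it the carbon of an amide group.

Gas phase, electronic energies, barriers from the minimum at the reactant end of the path; the geometries come from B3LYP-D3(BJ)/def2-SVP. Between M06-2X/def2-TZVP and ωB97M-V/def2-TZVP this step's barrier moves by -0.9 kcal/mol: from 71.3 kcal/mol to 70.4 kcal/mol. Eight of ten of the 194 steps of its class computed alike show a move between -1.2 kcal/mol and 0.0 kcal/mol, with a median of -0.3 kcal/mol: this step lies inside that span. Between M06-2X/def2-TZVP and ωB97M-V/def2-TZVP the class's median move is small, -0.3 kcal/mol: on a next step of this class computed alike it is the allowance that counts: 0.9 kcal/mol around the barrier at M06-2X/def2-TZVP with the median added, as in eight of ten or more of these steps. For this step too the sum came within the allowance: 71.0 kcal/mol, 0.6 kcal/mol from its barrier at ωB97M-V/def2-TZVP; with nothing added the two barriers lie 0.9 kcal/mol apart; this step is itself among the 194 steps counted.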